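Look at the reacting atoms in `COC(=O)C[C:4]#[N+:8][S-:7].c1cc([C:3]#[CH:5])co1>>COC(=O)C[c:4]1[n:8][s:7][c:3](-c2ccoc2)[cH:5]1`. On the left, C4 carries a methylene group that bears the methyl ester, N8 stands between C4 and S7, N8 has a formal positive charge and S7 a formal negative one. In the partner, C3 carries the furan ring and C5 carries a hydrogen.

The step drawn here, read from left to right, is a 1,3-dipolar cycloaddition of a nitrile sulfide to an alkyne.

Which bonds are new? The drawing names two: C4-C5 forms, joining the carbon with the ester side chain to the hydrogen-bearing carbon, and S7-C3 forms, joining the sulfur to the carbon with the furan ring. The product holds a five-membered ring made of C4, N8, S7, C3 and C5, and the furan ring and the ester side chain stay as they were drawn.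

Where do the energies come from? The saddle point and the minima on both sides were optimised at B3LYP-D3(BJ)/def2-SVP, and every other level here is a single point on those geometries. The level is B3LYP-D3(BJ)/def2-SVP in the gas phase and the energies are given in electronic energy, unless something else is named; a barrier is counted from the separated molecules.

What happens to this one barrier when the level is exchanged? Take the functional next, with the basis set kept: set against B3LYP-D3(BJ)/def2-SVP, ωB97X-D/def2-SVP//B3LYP-D3(BJ)/def2-SVP raises the barrier, counted from the separated molecules, by 4.5 kcal/mol, both in electronic energy in the gas phase. Now the basis set is exchanged too: set against B3LYP-D3(BJ)/def2-SVP, ωB97X-D/def2-TZVP//B3LYP-D3(BJ)/def2-SVP raises the barrier, counted from the separated molecules, by 7.2 kcal/mol, both in electronic energy in the gas phase.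

How high is the saddle point at each level, then? In the calculation, the barrier in electronic energy above the separated molecules in the gas phase, always with the saddle point and the minima on both sides as optimised at B3LYP-D3(BJ)/def2-SVP, comes to 5.2 kcal/mol at B3LYP-D3(BJ)/def2-SVP, 9.7 kcal/mol at ωB97X-D/def2-SVP and 12.5 kcal/mol at ωB97X-D/def2-TZVP.

And what separates the two ends of the step, with the reactants apart and the product relaxed? The calculation assigns the step a -84.1 kcal/mol reaction energy in electronic energy between the separate, relaxed molecules of the two sides at B3LYP-D3(BJ)/def2-SVP in the gas phase. Next comes a -89.4 kcal/mol reaction energy in electronic energy between the separate, relaxed molecules of the two sides at ωB97X-D/def2-SVP//B3LYP-D3(BJ)/def2-SVP in the gas phase. The third figure is a -87.1 kcal/mol reaction energy in electronic energy between the separate, relaxed molecules of the two sides at ωB97X-D/def2-TZVP//B3LYP-D3(BJ)/def2-SVP in the gas phase.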